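I start with what the forecaster could see. It had the structures, the bonds that change, the level, the medium and the question. It had no number of the calculation. So I read the structures the same way.

The step, with labels, is `[H]/N=[C:2](\[N:9]=[C:6](\N)O)[CH:4]=C>>C=[CH:4][C:6](N)(O)[N:9]=[C:2]=N`. In the reactant, C2 carries the imine nitrogen, N9 and the vinyl group, which is attached through C4. N9 links C2 to C6, and C6 carries the amino and hydroxyl groups. Now the changes. C6-C4 forms. C2-C4 breaks. C2-N9 rises to a double bond. C6-N9 drops to a single bond. So the vinyl group moves from C2 to C6 across N9, and C6 ends up with four single bonds.

Now the forecaster's reasoning. The forecaster pictured a ring of four atoms with C4 bridging C2 and C6. It reasoned that both partial bonds would be long and weak. The forecaster argued that the shift would be costly, since the migrating carbon would have to keep overlap with both ends. It thought that the conjugation of the reactant would be disrupted before the cumulated double bonds were in place. The forecaster judged that the vinyl group would help only a little. It reasoned that the product side would lie above the reactant. It concluded that the transition state should resemble the product and be late. It would then put a figure on the barrier and on each of the two carbon-carbon distances.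

That is the forecast. I turn to the calculation and take one question at a time. The height of the climb comes first, and I need a yardstick for it. Barriers are counted from the minimum at the reactant end of the path; unless something else is named they are given in electronic energy, in the gas phase, at ωB97M-V/def2-TZVP//B3LYP-D3(BJ)/def2-SVP. In the calculation, with the saddle point and the minima on both sides kept as optimised at B3LYP-D3(BJ)/def2-SVP, the barrier in electronic energy above the minimum at the reactant end of the path in the gas phase comes to 82.1 kcal/mol at B3LYP-D3(BJ)/def2-SVP, 83.2 kcal/mol at M06-2X/def2-TZVP and 82.5 kcal/mol at ωB97M-V/def2-TZVP. On the height of the climb, the blind forecast of 49.0 kcal/mol for the barrier in electronic energy above the minimum at the reactant end of the path at ωB97M-V/def2-TZVP//B3LYP-D3(BJ)/def2-SVP in the gas phase was 33.5 kcal/mol too low.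

Next I want the energy of the step itself. The computed step carries a 20.3 kcal/mol reaction energy in electronic energy between the minima at the two ends of the path at ωB97M-V/def2-TZVP//B3LYP-D3(BJ)/def2-SVP in the gas phase. I settle that and go on to the shape of the path. The path runs in one stage.

What moves at the saddle point? The calculation has a single imaginary frequency of 833i cm-1. Of the stretching of the two forming and breaking bonds in the imaginary mode, C6-C4 makes up 53%. Of the stretching of the two forming and breaking bonds in the imaginary mode, C2-C4 makes up 47%.

I take the new bond now. The product has C6-C4 measuring 1.53 Å at the product end of the path, and the saddle point has C6-C4 measuring 1.94 Å at the transition state. Concerning this distance, the forecast of 2.05 Å for C6-C4 was 0.11 Å too long, which counts as a hit.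

The breaking bond is next. The path opens with C2-C4 measuring 1.49 Å at the reactant end of the path, and the saddle point has C2-C4 measuring 1.89 Å at the transition state. The forecast of 2.20 Å for C2-C4 was 0.31 Å too long.

Lengths are done. Now bond orders and charges. The charges are IAO charges and the bond orders are of Wiberg's kind, in the IAO basis, at B3LYP-D3(BJ)/def2-SVP.

C4 is the atom in transit, so I look at it and its two neighbours in the ring. The path opens with C4 with a charge of -0.16 e at the reactant end of the path, and the saddle point has C4 with a charge of -0.27 e at the transition state. The atom it leaves goes from C2 with a charge of 0.24 e at the reactant end of the path to C2 with a charge of 0.34 e at the transition state. The atom it joins goes from C6 with a charge of 0.46 e at the reactant end of the path to C6 with a charge of 0.50 e at the transition state.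

Then the bonds themselves. The optimised saddle point has a bond order of 0.47 for C6-C4 and a bond order of 0.46 for C2-C4. The two bonds to N9 show a bond order of 1.49 for C2-N9 and a bond order of 1.04 for C6-N9.

How far have the bonds come? C6-C4 has made 49% of its change in bond order, and C2-C4 has made 56% of its change in bond order. The two forming and breaking bonds have made 52% of their change in bond order on average, with a synchronicity of 0.93 at the transition state. As for the look of the saddle point, the blind forecast that the transition state would be late does not hold: the saddle point is central.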